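Two carbonyl groups stand side by side in the starting molecule, one of them on an enol carbon and the other on a nitrogen that bears a methyl group and an amino group: `C=C(O)[C:9](=O)[C:3](=[O:7])[N:5](C)N>>[O+:7]#[C-:3].C=C(O)[C:9](=O)[N:5](C)N`. The class of this step gathers steps that start from one molecule, drawn from a public data set and recomputed at one level, in each of which, as here, a carbon-nitrogen bond forms, a carbon-carbon bond breaks, a carbon-nitrogen bond breaks and a carbon-oxygen double bond becomes a triple bond. In the steps of one class the same bonds change and the same ones share an atom; the members have at most 10 non-hydrogen atoms. Start at the left of the reactant. A methylene end is double-bonded to a carbon that carries a hydroxyl group, and that enol carbon is bonded to C9. C9 is a ketone carbon: it bears its own oxygen, the enol carbon and C3. C3 is the carbonyl carbon of a hydrazide: it bears O7, C9 and N5. N5 has three neighbours, namely C3, the methyl carbon and the amino nitrogen. The change involves three bonds among C3, C9 and N5. C9-C3 breaks and N5-C3 breaks, and N5-C9 forms in the same step. C3 then has O7 as its one neighbour. C3-O7, drawn double in the reactant, is drawn triple in one product, carbon monoxide, with a formal positive charge on O7 and a formal negative charge on C3. The other product is again a hydrazide: C9 is now its carbonyl carbon, and N5 bears C9 in place of C3. At the saddle point three of the four labelled atoms form a ring and the fourth lies outside it. Measured from the minimum at the reactant end of the path, the two barriers share one level, B3LYP-D3(BJ)/def2-SVP in the gas phase, which also gave geometries and harmonic frequencies; in this class one molecule passes through the saddle point. At absolute zero the vibrations still hold energy, the zero-point energy; its change up to the saddle point corrects the electronic barrier. In electronic energy the barrier is 62.1 kcal/mol, with zero-point energy 59.5 kcal/mol: this step's correction comes to -2.6 kcal/mol. Among 61 steps of this class the correction runs from -3.6 kcal/mol to -2.3 kcal/mol in four cases of five, with -3.0 kcal/mol as its median; the step told here lies inside that range. With 3.0 kcal/mol taken off, the electronic barrier met the barrier with zero-point energy within 0.7 kcal/mol in at least four of five counted steps; the same serves for a further step of the class. On this step the rule predicts 59.1 kcal/mol, the calculation finds 59.5 kcal/mol, 0.4 kcal/mol away, inside the margin.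

How often such an estimate holds was counted on some computed cases of the class; for further cases it may hold less often.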